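`C[N+:7](C)(C)[N-:2][C:6](=[O:3])[c:5]1cccnc1`

Three methyl groups sit on N7 and a pyridine ring sits on C6 in the step `C[N+:7](C)(C)[N-:2][C:6](=[O:3])[c:5]1cccnc1>>C[N:7](C)C.c1cnc[c:5]([N:2]=[C:6]=[O:3])c1`. As drawn, from left to right, this step is a Curtius-type rearrangement of an N-acyl aminimide, the carbon group passing from the acyl carbon to nitrogen as the tertiary amine leaves. N7 carries a formal positive charge and is bonded directly to N2, which carries a formal negative charge. N2 is also bonded to the carbonyl carbon C6, whose oxygen O3 is drawn with a double bond. C6 is attached to the ring at C5, a ring carbon separated from the ring nitrogen by one further ring carbon. The ring has six atoms, five carbons and one nitrogen. Two bonds break, C5-C6 and N2-N7, and one new bond forms, C5-N2. C6-N2 rises to a double bond. The departing fragment, trimethylamine, is neutral at N7. The other product is a pyridyl isocyanate: N2 now bears the ring at C5 and a double bond to C6, C6 stands between N2 and O3 with a double bond to each, and neither product carries a formal charge. In the steps of this class one molecule passes through the saddle point; either barrier is a height above the reactant at its lowest located minimum; energies, harmonic frequencies and geometries are from B3LYP-D3(BJ)/def2-SVP, gas phase. A barrier with zero-point energy is the electronic barrier plus the change in the energy that vibrations retain at absolute zero. On this step a correction of -4.0 kcal/mol links the electronic barrier, 36.2 kcal/mol, to the barrier with zero-point energy, 32.2 kcal/mol. Over 33 counted steps of the class: a median correction of -4.0 kcal/mol, -4.2 kcal/mol to -3.9 kcal/mol for four in five; this step's correction lies inside that range. Take 4.0 kcal/mol off a further step's electronic barrier to estimate its barrier with zero-point energy; of the class's counted steps at least four in five lay within the margin, 0.2 kcal/mol. Checked on this step itself: 32.2 kcal/mol from the rule, 32.2 kcal/mol from the calculation, a distance of 0.0 kcal/mol, inside the margin.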